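The reactant `[H]/N=[C:7](/[CH3:3])[CH2:4][N:9]=O` is built around the imine carbon C7. This atom carries three groups: the imine nitrogen with its hydrogen, the methyl group C3 and the methylene group C4. The methylene carbon in turn holds the nitroso nitrogen N9, which is doubly bonded to oxygen. The products are `N=[C:7]=[CH2:4]` and `O=[N:9][CH3:3]`. Setting the two sides next to each other gives the list of changes. The methyl group is bonded to C7 in the reactant and to N9 in the product, so C3-C7 breaks and C3-N9 forms. The nitroso group no longer sits on the methylene carbon, so C4-N9 breaks. What remains of the carbon skeleton is a cumulated unit in which C4-C7 rises to a double bond. The four reacting atoms C3, C7, C4 and N9 close a ring of four atoms at the transition state.

Several questions are open at this stage. How long are the three forming and breaking bonds at the saddle point? How far has each come? How high is the barrier for a methyl group that changes partners across a ring of four?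

On geometry, the calculation gives lengths of 2.03 Å for C3-N9 and 2.24 Å for C3-C7 and 1.75 Å for C4-N9 at the transition state. A word on definitions is needed for what comes next: the charges are IAO charges and the bond orders are of Wiberg's kind, in the IAO basis, at B3LYP-D3(BJ)/def2-SVP on the data set's geometries. The methyl carbon is held from two sides, and the calculation finds that at the transition state, C3-N9 is less advanced than C3-C7. In shares of the change, C3-C7 has made 69% of its change in bond order at the transition state, and C3-N9 has made 46% of its change in bond order. The two breaking bonds can be set side by side as well: the bond order of C3-C7 at the transition state, 0.32, is smaller than that of C4-N9, 0.68. For the bond from the methylene carbon to the nitroso nitrogen, C4-N9 has made 32% of its change in bond order at the transition state. For the remaining bond of the ring, the calculation gives a bond order of 1.21 for C4-C7. Does the methyl carbon carry charge while it sits between its two partners? The calculation assigns a charge of -0.44 e on C3 and a charge of 0.21 e on C7. As to where the saddle point stands between the two sides, on average the three forming and breaking bonds stand at 49% of their change in bond order, and the transition state is central.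

The energies remain, and their convention is this: barriers are counted from the reactant as the data set optimised it on its own; unless something else is named they are given in electronic energy, in the gas phase, at B3LYP-D3/TZVP. The energies are the RGD1 data set's own, at B3LYP-D3/TZVP; the set assigned the saddle point to this reaction with a trained classifier and reports no path followed from it at a DFT level; bond orders and charges are ours, at B3LYP-D3(BJ)/def2-SVP on the data set's geometries. For the forward direction the calculation gives a barrier of 74.3 kcal/mol in electronic energy at B3LYP-D3/TZVP in the gas phase (above the reactant as the data set optimised it on its own). The comparison of the two sides comes out as a reaction energy of 27.2 kcal/mol in electronic energy at B3LYP-D3/TZVP in the gas phase (between the molecules of the two sides, each as the data set optimised it on its own). For the back reaction, in which the two fragments recombine, the calculation gives a reverse barrier of 47.1 kcal/mol in electronic energy at B3LYP-D3/TZVP in the gas phase (above the separate products, each as the data set optimised it on its own).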